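`C=C[C:2]#[N+:9][O-:5].CC(C)(C)[C:8]#[CH:1]>>C=C[c:2]1[n:9][o:5][cH:1][c:8]1C(C)(C)C`

`C=C[C:2]#[N+:9][O-:5].COC[C:8]#[CH:1]>>C=C[c:2]1[n:9][o:5][cH:1][c:8]1COC`

The two reactions drawn here belong to one class: read from left to right, each is a 1,3-dipolar cycloaddition of a nitrile oxide to an alkyne.

The single change between the tert-butyl member and the methoxymethyl member is the group on C8. In the tert-butyl member, C8 carries a quaternary carbon bearing three methyl groups; in the methoxymethyl member, it carries a methylene group whose oxygen bears a methyl group. Each group stands directly on an alkyne carbon that gains a bond. The other alkyne carbon, C1, is terminal and carries one hydrogen in both members. Both members share one nitrile oxide, whose chain runs from a vinyl group through C2 to N9 and O5, with a formal positive charge on N9 and a formal negative charge on O5. Two bonds form in each reaction: C2-C8 and O5-C1. No bond breaks as drawn. C2-N9 and C8-C1, each drawn as a triple bond in the reactants, are drawn as ring bonds in the product. The products are isoxazoles, neutral five-membered rings made up of C2, N9, O5, C1 and C8. In each, the vinyl group stands on C2, a hydrogen on C1 and the varied group on C8, the ring carbon next to C2.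

Every barrier below is an electronic energy in the gas phase; no structure is optimised anew for either level: the geometries are those of B3LYP-D3(BJ)/def2-SVP; a barrier means, for both members, the height above the separated molecules; at 1.0 kcal/mol or less a gap counts as too close to call. At M06-2X/def2-TZVP the calculation gives 23.1 kcal/mol for the tert-butyl member and 17.4 kcal/mol for the methoxymethyl member; between the two lies a gap of 5.7 kcal/mol, the methoxymethyl member being the lower. For the tert-butyl member the barrier at ωB97M-V/def2-TZVP is 19.5 kcal/mol, for the methoxymethyl member it is 14.2 kcal/mol, a gap of 5.3 kcal/mol with the methoxymethyl member as the lower. Going from M06-2X/def2-TZVP to ωB97M-V/def2-TZVP, the barrier of the tert-butyl member moves by -3.6 kcal/mol, that of the methoxymethyl member by -3.2 kcal/mol; the gap between the two, counted as the methoxymethyl member's barrier less the tert-butyl member's, changes from -5.7 kcal/mol to -5.3 kcal/mol, by 0.4 kcal/mol. For the 182 pairs counted in this class, which 139 reactions make up, a gap moves by 0.2 kcal/mol in the median where a barrier moves by 3.1 kcal/mol (sizes alone), and by 0.5 kcal/mol or less in eight pairs of ten; the order that is called at M06-2X/def2-TZVP, in 95 pairs, stands at ωB97M-V/def2-TZVP in 88, is turned round in none and is too close to call in 7; the count takes in this pair too. Where a further pair of the class comes in, the gap at ωB97M-V/def2-TZVP is usually found within 0.5 kcal/mol of the gap at M06-2X/def2-TZVP; against a gap's 0.2 kcal/mol, a barrier's own median move is 3.1 kcal/mol: twice as much or more; the 0.5 kcal/mol comes from the spread of the gaps' moves and says nothing of the error of either level. With 0.4 kcal/mol, the move of this pair's gap lies within the allowance of 0.5 kcal/mol; the order of the two holds, with the methoxymethyl member the lower at M06-2X/def2-TZVP as at ωB97M-V/def2-TZVP.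

How often such an estimate holds was counted on some computed cases of the class; for further cases it may hold less often.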